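`[CH2:6]=[N+:5]=[N-:1].Fc1c(F)c(F)c([C:4]#[CH:8])c(F)c1F>>Fc1c(F)c(F)c([C:4]2=[CH:8][CH2:6][N:5]=[N:1]2)c(F)c1F`

`[CH2:6]=[N+:5]=[N-:1].c1coc([C:4]#[CH:8])n1>>c1coc([C:4]2=[CH:8][CH2:6][N:5]=[N:1]2)n1`

One class holds both reactions shown: taken from left to right as drawn, either one is a 1,3-dipolar cycloaddition of a diazo compound to an alkyne.

The pentafluorophenyl member and the oxazol-2-yl member share one diazo compound on the left-hand side, a chain of C6, N5 and N1 in which C6 carries two hydrogens, N5 a formal positive charge and N1 a formal negative charge. Beside it stands an alkyne in each member, with its triple bond between C4 and C8; C8 carries one hydrogen and C4 carries the group. The right-hand side of each member is one molecule with a ring of five atoms: C4, C8, C6, N5 and N1. For both members the right-hand side has two bonds that the left-hand side lacks: C6-C8 forms, and N1-C4 forms. No pair of atoms bonded on the left-hand side is unbonded on the right-hand side; C6-N5 drops to a single bond, C8-C4 drops to a double bond, and the formal charges on N5 and N1 are gone. The one change from member to member is the group on C4. In the pentafluorophenyl member it is a benzene ring with five fluorines, joined to C4 through its sixth ring carbon. In the oxazol-2-yl member it is a five-membered ring holding oxygen and nitrogen, joined to C4 through the carbon between those two atoms. On both sides of each reaction the group sits directly on C4, an atom whose bonds change, and it stands next to C8 on the left-hand side and next to C8 and N1 on the right-hand side.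

Neither the kind of energy nor the medium changes: each number is an electronic reaction energy in the gas phase; structures are not part of the comparison: reactants and products are those optimised at B3LYP-D3(BJ)/def2-SVP for both levels; either member's reaction energy is a difference between the separate, relaxed molecules of the two sides: right-hand side less left-hand side; lower means further towards the negative; at 1.0 kcal/mol or less apart, two reaction energies are too close to call. At B3LYP/def2-SVP, -49.1 kcal/mol is computed as the reaction energy of the pentafluorophenyl member, -52.7 kcal/mol as that of the oxazol-2-yl member; the difference comes to 3.6 kcal/mol, and the lower value belongs to the oxazol-2-yl member. For the reaction energy at B3LYP-D3(BJ)/def2-SVP the calculation returns -54.3 kcal/mol for the pentafluorophenyl member and -57.3 kcal/mol for the oxazol-2-yl member; the oxazol-2-yl member's reaction energy is the lower of the two, by 3.0 kcal/mol. The oxazol-2-yl member's reaction energy less the pentafluorophenyl member's equals the energy of an exchange on paper, in which the oxazol-2-yl member's reaction runs forwards and the pentafluorophenyl member's backwards. As the level changes, the pentafluorophenyl member's reaction energy shifts by -5.2 kcal/mol, the oxazol-2-yl member's by -4.6 kcal/mol: the difference goes from -3.6 kcal/mol to -3.0 kcal/mol, a change of 0.6 kcal/mol. From 315 reactions of this class 329 pairs were formed and counted: a pair's difference changes by a median of 0.7 kcal/mol, against 6.8 kcal/mol for a reaction energy alone, both as sizes; in eight pairs out of ten the change is 1.7 kcal/mol or less; for the 241 pairs that can be ranked at B3LYP/def2-SVP, the ranking at B3LYP-D3(BJ)/def2-SVP is the same in 218, reversed in 5 and too close to call in 18; that count includes this pair. Given a further pair from this class, take the difference as it stands at B3LYP/def2-SVP and use that value at B3LYP-D3(BJ)/def2-SVP: eight pairs out of ten stay within 1.7 kcal/mol; the ranking is kept in 218 of 241 ranked pairs; single reaction energies are shifted at least twice as much, 6.8 kcal/mol against 0.7 kcal/mol in the median; whether either level is right in itself, these counts do not say. This pair's own difference changes by 0.6 kcal/mol between the two settings, within the rule's 1.7 kcal/mol; at B3LYP/def2-SVP as at B3LYP-D3(BJ)/def2-SVP, the lower reaction energy belongs to the oxazol-2-yl member.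

How often such an estimate holds was counted on some computed cases of the class; for further cases it may hold less often.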